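The bonds that have to be broken in `C/C(C1CCC1)=[C:7]1/[CH2:2][C:4](=O)[O:6]1>>CC(C1CCC1)=[C:7]=[O:6].O=[C:4]=[CH2:2]` are C2-C7 and C4-O6. The step drawn here, read from left to right, is a [2+2] cycloreversion of a 4-alkylidene beta-lactone to two ketenes.

The reactant `C/C(=[C:7]1/[CH2:2][C:4](=O)[O:6]1)C1CCC1` contains a four-membered ring, and going round it one meets C7, C2, C4 and O6, with O6 joined back to C7. C2 is a methylene carbon: it bears two hydrogens and is bonded to C7 and C4. C4 is the carbonyl carbon of the lactone, with a doubly bonded oxygen outside the ring and a single bond to the ring oxygen O6. O6 links C4 to C7. C7 bears no hydrogen. Outside the ring it has a double bond to an unlabelled carbon, and that carbon carries a methyl group and a cyclobutyl group. The cyclobutyl group is a second four-membered ring, attached through one of its carbons, and none of its bonds stands among those that change.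

C2-C7 and C4-O6 share no atom. Cutting both divides the lactone ring into two pairs of atoms, C2 with C4 and O6 with C7, and no bond forms between atoms that were apart in the reactant. Within the pairs, C2-C4 rises to a double bond and O6-C7 rises to a double bond. One product is the parent ketene `[CH2:2]=[C:4]=O`, in which C4 bears two double bonds, to C2 and to its carbonyl oxygen. The other is `CC(=[C:7]=[O:6])C1CCC1`, in which C7 bears two double bonds, to O6 and to the carbon with the methyl and cyclobutyl groups.

Gas phase, electronic energies, barriers from the reactant at its lowest located minimum; the geometries come from B3LYP-D3(BJ)/def2-SVP. From B3LYP-D3(BJ)/def2-SVP to B3LYP-D3(BJ)/def2-TZVP this step's barrier goes from 51.5 kcal/mol to 47.2 kcal/mol: by -4.3 kcal/mol. Among the 54 steps of its class computed alike the median move is -4.1 kcal/mol; between -4.4 kcal/mol and -3.4 kcal/mol lie eight of ten: this step lies inside that span. For a next step of this class computed alike: add the class's median to the barrier at B3LYP-D3(BJ)/def2-SVP and allow for 0.7 kcal/mol: in eight of ten or more of these steps the sum lay that near the barrier at B3LYP-D3(BJ)/def2-TZVP. On this step itself 51.5 kcal/mol with the median added gives 47.4 kcal/mol, 0.2 kcal/mol from the 47.2 kcal/mol at B3LYP-D3(BJ)/def2-TZVP: within that allowance; with nothing added the two barriers lie 4.3 kcal/mol apart; this step is itself among the 54 steps counted.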